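`C[N:9](C)[C@H:3](N)[CH2:1][O:5]N`

At the saddle point the reacting atoms form a ring of four atoms: C1, O5, C3 and N9, in that order. The step as drawn is `C[N:9](C)[C@H:3](N)[CH2:1][O:5]N>>C[N:9](C)[CH2:1][C@H:3](N)[O:5]N`. Sorted by what happens to the bonds, this step stands with steps that start from one molecule, from two public data sets, recomputed at one level, in which likewise a carbon-nitrogen bond forms, a carbon-oxygen bond forms, a carbon-nitrogen bond breaks and a carbon-oxygen bond breaks. Membership goes by the changing bonds and by which of them share an atom, not by what else the molecule bears; the largest member has 9 non-hydrogen atoms.

The reactant is a small open molecule built on two neighbouring carbons. C3 is the stereocentre: it bears one hydrogen, a primary amino group and N9, the nitrogen of a dimethylamino group. C1 is a methylene carbon and bears O5. O5 carries a terminal amino group, which puts an oxygen-nitrogen link at the end of the molecule. Keep the three nitrogens apart when reading this: N9 is the reacting one, and the two amino groups sit on C3 and on O5. In the reactant C3 bears two nitrogens, and C1 bears the oxygen.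

Four bonds change, and they are the four sides of that ring. C3-N9 breaks, which takes the dimethylamino group off C3. C1-O5 breaks, which takes the oxygen off C1. New in the product are C1-N9 and C3-O5: C1 now bears N9 with its two methyl groups, and C3 now bears O5 with its terminal amino group, beside the hydrogen and the primary amino group.

The two barriers told here count from the minimum at the reactant end of the path; in this class one molecule passes through the saddle point; all at B3LYP-D3(BJ)/def2-SVP, geometries and harmonic frequencies too, as an ideal gas at 298.15 K and 1 atm. To the electronic barrier are added the changes in zero-point energy and thermal enthalpy and the entropy term, which is minus the temperature times the change in entropy. This step's barrier goes from 72.2 kcal/mol in electronic energy to 68.1 kcal/mol in free energy: by -4.1 kcal/mol. Taken alone the entropy term amounts to -0.6 kcal/mol; with one molecule, translation is kept and rotation nearly so, and what changes is vibration. -4.1 kcal/mol is the median correction over 104 of the class's steps, and -5.5 kcal/mol to -2.4 kcal/mol holds four in five of them; the step told here lies inside that range. On a further step of the class take 4.1 kcal/mol off the electronic barrier and keep a margin of 1.7 kcal/mol: that held in at least four of five counted steps. 72.2 kcal/mol less 4.1 kcal/mol leaves 68.1 kcal/mol; computed: 68.1 kcal/mol; the gap, 0.0 kcal/mol, lies inside the margin.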